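`CC(C)C[C:4]1=[C:7](C#N)[C@@H:1]2O[C@H:2]1[CH:6]=[CH:5]2`

The cyano group sits on C7, next to the bridgehead carbon C1, and the isobutyl group sits on C4, next to the bridgehead carbon C2. C4 and C7 share a ring double bond, the oxygen bridges C1 and C2, and a second double bond joins C5 and C6. Each bridgehead also carries one hydrogen. The reaction as drawn is `CC(C)C[C:4]1=[C:7](C#N)[C@@H:1]2O[C@H:2]1[CH:6]=[CH:5]2>>CC(C)C[c:4]1[c:7](C#N)[cH:1]o[cH:2]1.[CH:5]#[CH:6]`. C1-C5 and C2-C6 break. The alkyne `C#C` leaves, and the furan `CC(C)C[c:4]1[cH:2]o[cH:1][c:7]1C#N` remains. In that furan the oxygen links C1 and C2, and the cyano and isobutyl groups stand on neighbouring ring carbons. The step drawn here, read from left to right, is a retro-Diels-Alder loss of an alkyne from a 7-oxanorbornadiene to a furan.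

From the structures one would expect the forming furan ring to ease the climb, and the cyano group should ease it further. The forecaster reasoned that release of the bent bicyclic framework would be the main driving force. The barrier should therefore stay below that of a comparable step from an unbent framework. Formation of the alkyne was expected to pull the energy balance the other way, since its triple bond would replace two single bonds. The forecaster concluded that ring formation and release of the framework would outweigh this, and it judged the step exothermic in electronic energy.

What the climb costs is the next question. Throughout, barriers are counted from the reactant at its lowest located minimum; unless something else is named they are given in electronic energy, in the gas phase, at ωB97M-V/def2-TZVP//B3LYP-D3(BJ)/def2-SVP. The calculation finds a 43.3 kcal/mol barrier in electronic energy above the reactant at its lowest located minimum at ωB97M-V/def2-TZVP//B3LYP-D3(BJ)/def2-SVP in the gas phase. The blind forecast of 32.0 kcal/mol for the barrier in electronic energy above the reactant at its lowest located minimum at ωB97M-V/def2-TZVP//B3LYP-D3(BJ)/def2-SVP in the gas phase was 11.3 kcal/mol too low.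

The same saddle point can be quoted at other levels, with the geometries kept. On the geometries optimised at B3LYP-D3(BJ)/def2-SVP, the saddle point's and those of the minima on both sides, the barrier in electronic energy above the reactant at its lowest located minimum in the gas phase comes to 38.5 kcal/mol at B3LYP-D3(BJ)/def2-SVP, 41.3 kcal/mol at B3LYP/6-31G(d), 45.2 kcal/mol at ωB97X-D/def2-SVP, 44.2 kcal/mol at ωB97X-D/def2-TZVP and 43.3 kcal/mol at ωB97M-V/def2-TZVP. In the first comparison, set against B3LYP-D3(BJ)/def2-SVP, B3LYP/6-31G(d)//B3LYP-D3(BJ)/def2-SVP raises the barrier, counted from the reactant at its lowest located minimum, by 2.8 kcal/mol, both in electronic energy in the gas phase. Next, set against B3LYP-D3(BJ)/def2-SVP, ωB97X-D/def2-SVP//B3LYP-D3(BJ)/def2-SVP raises the barrier, counted from the reactant at its lowest located minimum, by 6.7 kcal/mol, both in electronic energy in the gas phase. Lastly, set against B3LYP-D3(BJ)/def2-SVP, ωB97X-D/def2-TZVP//B3LYP-D3(BJ)/def2-SVP raises the barrier, counted from the reactant at its lowest located minimum, by 5.7 kcal/mol, both in electronic energy in the gas phase.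

Where the step leads is the remaining question. The path closes with a reaction energy in electronic energy between the minima at the two ends of the path at ωB97M-V/def2-TZVP//B3LYP-D3(BJ)/def2-SVP in the gas phase that comes to 16.5 kcal/mol. It also has a reaction energy in electronic energy between the minima at the two ends of the path at B3LYP-D3(BJ)/def2-SVP in the gas phase that comes to 14.7 kcal/mol. The step likewise shows a reaction energy in electronic energy between the separate, relaxed molecules of the two sides at ωB97M-V/def2-TZVP//B3LYP-D3(BJ)/def2-SVP in the gas phase that comes to 18.7 kcal/mol. The blind forecast of -5.0 kcal/mol for the reaction energy in electronic energy between the separate, relaxed molecules of the two sides at ωB97M-V/def2-TZVP//B3LYP-D3(BJ)/def2-SVP in the gas phase was 23.7 kcal/mol too low.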